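`C/[N+:9]([O-:6])=[CH:4]/C#N.C1[CH:3]=[CH:7]1>>C[N:9]1[O:6][C@H:7]2C[C@H:3]2[C@@H:4]1C#N`

`C=C/[CH:4]=[N+:9](/C)[O-:6].C1[CH:3]=[CH:7]1>>C=C[C@@H:4]1[N:9](C)[O:6][C@H:7]2C[C@@H:3]12`

One class holds both reactions shown: taken from left to right as drawn, either one is a 1,3-dipolar cycloaddition of a nitrone to an alkene.

Common to the cyano member and the vinyl member are the alkene on the left-hand side, a three-membered ring with its double bond between C3 and C7, and the nitrone unit, in which N9 carries a methyl group and O6 and stands double-bonded to C4. Each right-hand side is a single molecule: a five-membered ring of N9, O6, C7, C3 and C4, fused at C3-C7 to the three-membered ring. Two bonds are new there, C4-C3 and O6-C7. C4-N9 drops to a single bond, C3-C7 drops to a single bond, and the formal charges on N9 and O6 are gone. The one group that changes is the substituent on C4: a cyano group in the cyano member, a vinyl group in the vinyl member. On both sides of each reaction it sits directly on C4, an atom whose bonds change.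

A difference of 1.0 kcal/mol or less is too close to call; above that, the lower reaction energy is the more negative or less positive one; what is compared throughout is the electronic reaction energy at B3LYP-D3(BJ)/def2-SVP; structures are not part of the comparison: reactants and products are the gas-phase ones in both media; both reaction energies are defined alike: the difference between the separate, relaxed molecules of the two sides, with the left-hand side subtracted.

Taken in the gas phase, the reaction energy is -53.4 kcal/mol in the cyano member's case and -47.3 kcal/mol in the vinyl member's; the two differ by 6.1 kcal/mol, with the cyano member the lower.

In a conductor-like polarizable continuum model of acetonitrile, -48.8 kcal/mol is computed as the reaction energy of the cyano member, -43.2 kcal/mol as that of the vinyl member, so that the cyano member lies 5.6 kcal/mol lower.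

Subtracting the cyano member's reaction energy from the vinyl member's gives the energy of a formal exchange: the vinyl member's reaction forwards, the cyano member's backwards.

As the medium changes, the cyano member's reaction energy shifts by +4.6 kcal/mol, the vinyl member's by +4.1 kcal/mol; that takes the difference from +6.1 kcal/mol to +5.6 kcal/mol: a change of 0.5 kcal/mol.

The count for this class covers 286 pairs built from 353 reactions: by size, reaction energies shift by 3.9 kcal/mol in the median and differences change by 0.7 kcal/mol; eight in ten differences change by no more than 1.4 kcal/mol; of 195 pairs with a lower member in the gas phase, that member is still the lower in the conductor-like model of acetonitrile in 161, the other one in none, and the call is too close in 34; this pair is part of that count.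

Looking ahead to the next pair of this class, take the difference in the conductor-like model of acetonitrile to be its value in the gas phase: within 1.4 kcal/mol of that value eight times out of ten; the lower member stays the lower in 161 of 195 pairs that can be ranked; the 0.7 kcal/mol of a difference compares with 3.9 kcal/mol for a reaction energy on its own: at least double; what is measured is the change of medium, not the error of the continuum model.

The rule, applied to this pair, misses by 0.5 kcal/mol, within the 1.4 kcal/mol allowed; in the gas phase as in the conductor-like model of acetonitrile, the lower reaction energy belongs to the cyano member.

How often such an estimate holds was counted on some computed cases of the class; for further cases it may hold less often.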